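In `CN(C)C(=O)[CH2:4][C:8](C)(C)[Se@:2](C)=[O:1]>>CN(C)C(=O)[CH:4]=[C:8](C)C.C[Se:2][OH:1]`, the bonds to be made and broken are H4-O1, which forms, and H4-C4 and C8-Se2, which break. As drawn, from left to right, this step is a selenoxide syn elimination. The reactant `CN(C)C(=O)[CH2:4][C:8](C)(C)[Se@:2](C)=[O:1]` carries a dimethylamide group on C4, a methylene carbon whose other neighbour is C8. C8 is a quaternary carbon: beside C4 it bears two methyl groups and Se2. Se2 is a stereocentre, drawn with a methyl group, C8 and the doubly bound oxygen O1. H4 is one of the two hydrogens on C4. The atoms H4, C4, C8, Se2 and O1 are linked in that sequence, with H4 at one end of the chain and O1 at the other. The step gives two molecules. In `C[C:8](C)=[CH:4]C(=O)N(C)C`, C4-C8 rises to a double bond; C4 now bears the dimethylamide group and one hydrogen. In `C[Se:2][OH:1]`, Se2 bears its methyl group and O1 through a single bond, and O1 bears the former H4. The shape at the saddle point is s-cis: the carbonyl group on C4 has its oxygen on the same side of its bond to C4 as the forming double bond C4-C8. In this class one molecule passes through the saddle point; level, geometries and harmonic frequencies: B3LYP-D3(BJ)/def2-SVP; an ideal gas, 298.15 K, 1 atm; barriers count from the reactant at its lowest located minimum. A free energy of activation holds more than the electronic barrier: the changes in zero-point energy and thermal enthalpy, and the entropy change times minus the temperature. This step shows 11.2 kcal/mol as electronic barrier and 9.4 kcal/mol in free energy, hence a correction of -1.8 kcal/mol. A median correction of -3.6 kcal/mol comes from 158 counted steps of the class; the range -4.4 kcal/mol to -2.9 kcal/mol covers four of five; the step told here lies over that range. The rule to carry over: electronic barrier less 3.6 kcal/mol gives the barrier in free energy, within 0.8 kcal/mol for at least four in five counted steps. 11.2 kcal/mol less 3.6 kcal/mol leaves 7.6 kcal/mol; computed: 9.4 kcal/mol; the gap, 1.8 kcal/mol, lies outside the margin. This step's electronic barrier is better taken from ωB97M-V/def2-TZVP, which on the same geometries gives 18.9 kcal/mol.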